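Which bonds change in `O=C(C(F)(F)F)/[CH:9]=[CH:2]/[O:6][CH2:1][C:7]#[CH:4]>>O=C(C(F)(F)F)[C@@H:9]([CH:4]=[C:7]=[CH2:1])[CH:2]=[O:6]`, and where does this step stand among the steps of its class?

The reactant is a single open-chain ether. C9 carries a hydrogen and a carbonyl group with a trifluoromethyl group on it, and a double bond joins C9 to C2. C2 carries a hydrogen and the ether oxygen O6. O6 is also bonded to the methylene carbon C1, C1 is bonded to C7, and a triple bond joins C7 to the terminal carbon C4, which carries a hydrogen.

The step drawn here, read from left to right, is a propargyl Claisen-type [3,3]-sigmatropic rearrangement to an allene.

The product is again a single open-chain molecule. Its C9 is a stereocentre with one hydrogen and three carbon groups: the carbonyl group with its trifluoromethyl group, an aldehyde group made up of C2 and O6, and an allene chain bonded through C4 and ending in the methylene end C1. The new bond is C9-C4, and the bond that is gone is O6-C1. C2-O6 rises to a double bond, and C9-C2 drops to a single bond. C1-C7 rises to a double bond. C7-C4 is a triple bond in the reactant and a double bond in the product. At the transition state the reacting atoms form a ring of six.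

Each reaction energy is taken between the reactant and the product, each at its lowest located minimum; only the level of the energy changes: the geometries are those of B3LYP-D3(BJ)/def2-SVP; all energies are electronic energies in the gas phase. For this step the calculation gives a reaction energy of -12.2 kcal/mol at B3LYP/def2-SVP and of -13.1 kcal/mol at B3LYP-D3(BJ)/def2-SVP, a shift of -0.9 kcal/mol. For this class (197 counted steps), the shift has a median of -1.7 kcal/mol, eight of ten from -3.2 kcal/mol to -0.1 kcal/mol; among those counted, this step lies inside that span. For a further step of this class, take 1.7 kcal/mol off the value at B3LYP/def2-SVP, and the result estimates its reaction energy at B3LYP-D3(BJ)/def2-SVP, with a margin of 1.6 kcal/mol, that span's farthest reach from its median; the margin tells how well the one level can stand in for the other in this class, not how accurate either is. On this step: -12.2 kcal/mol less 1.7 kcal/mol gives -13.9 kcal/mol, against -13.1 kcal/mol at B3LYP-D3(BJ)/def2-SVP, 0.8 kcal/mol away, inside the margin.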